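The forecaster saw the drawn structures, the list of changing bonds and the setting of the calculation; it saw no energy, no length and no bond order. The reaction is `C[C:2](=O)[O:6][C@H:4](C)[O:5]O>>C[CH:4]=[O:6].C[C:2](=O)[O:5]O`. In the reactant `C[C:2](=O)[O:6][C@H:4](C)[O:5]O` the acetyl carbon C2 is bonded to O6, O6 is bonded to C4, and C4 carries a methyl group, a hydrogen and O5, which in turn bears a hydroxyl group. The products are `C[CH:4]=[O:6]` and `C[C:2](=O)[O:5]O`. Set side by side, the drawings show that C2-O5 forms, that C2-O6 breaks and that C4-O5 breaks, while C4-O6 rises to a double bond. The four reacting atoms C2, O6, C4 and O5 form a ring of four atoms at the transition state.

The forecaster reasoned that so small a ring would push the barrier above what a wider ring would need. It thought that the acetyl carbon could accept the incoming oxygen, and that electron push from O6 into the new carbonyl group would help the departure. The forecaster judged O5 to be only a moderate nucleophile. It argued that cleaving two bonds at once without charge separation to exploit should keep the barrier high, and from this balance it guessed its value. The forecaster reasoned that one carbon-oxygen bond would be exchanged for another of the same type, and that a weaker bond would be given up for a carbonyl group. The two sides should then lie close in energy, so the transition state was expected to be central. For the geometry, the forecaster pictured the acyl carbon lying unevenly between its two oxygens. The new bond was expected to be the longer of the two, and the breaking bond was expected to be stretched but the shorter.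

The saddle point and the energies are the RGD1 data set's: electronic energies at B3LYP-D3/TZVP in the gas phase, each side as the set optimised it, each molecule on its own. The set assigned the saddle point to this reaction with a trained classifier and reports no path followed from it at a DFT level. Bond orders (Wiberg, IAO basis) and IAO charges are ours, at B3LYP-D3(BJ)/def2-SVP on the set's geometries.

The geometry around the acyl carbon comes next. The optimised saddle point has a C2-O5 distance of 1.75 Å at the transition state. On this forming bond, the forecast of 1.90 Å for C2-O5 was 0.15 Å too long, which counts as a hit. The other oxygen on the same carbon stands at a C2-O6 distance of 1.88 Å. The forecast of 1.75 Å for C2-O6 was 0.13 Å too short, which counts as a hit. Side by side, C2-O5 at the transition state, 1.75 Å, is shorter than C2-O6, 1.88 Å. The guess that the new bond would be the longer of the two does not hold. The third bond of the ring shows a C4-O5 distance of 1.83 Å at the transition state, and the bond orders include a C4-O6 bond order of 1.37.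

The energies are the next question. The calculation finds a reaction energy that comes to 12.1 kcal/mol. At this level, with the products taken separately, the reaction is more uphill than the forecaster's guess of two sides close in energy. For the way back it has a reverse barrier of 35.9 kcal/mol above the separate products. In the forward direction there is a barrier above the reactant that comes to 48.0 kcal/mol. Regarding this height, the blind forecast of 34.0 kcal/mol for the barrier was 14.0 kcal/mol too low.

What remains is how far the bonds have changed at the saddle point. In terms of bond order, C2-O5 stands at 46% of its change in bond order at the transition state, and C2-O6 stands at 65% of its change in bond order. For the bond to C4, C4-O5 stands at 54% of its change in bond order. On average the three forming and breaking bonds stand at 55% of their change in bond order. As to the look of the saddle point, the blind forecast that the transition state would be central holds: this is a central transition state.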